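`C[C:1](=[O:8])[C:3](C1CCCC1)=[C:6]=[O:5].[CH:2]#[CH:10]`

Two new bonds have to be made, O8-C2 and C6-C10, in this reaction: `C[C:1](=[O:8])[C:3](C1CCCC1)=[C:6]=[O:5].[CH:2]#[CH:10]>>C[c:1]1[o:8][cH:2][cH:10][c:6](=[O:5])[c:3]1C1CCCC1`. The drawing marks no bond as broken outright, so the changes elsewhere are changes of bond type.

In `C[C:1](=[O:8])[C:3](=[C:6]=[O:5])C1CCCC1`, the ketone oxygen O8 is bonded to C1, which also carries a methyl group. C1 is bonded to C3, and C3 carries the cyclopentyl ring. C3 is double-bonded to C6, and C6 is double-bonded to O5, so the atoms C3, C6 and O5 form the ketene group. The other partner, `[CH:2]#[CH:10]`, brings only C2 and C10, joined by a triple bond, each with its hydrogen.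

The drawn product `C[c:1]1[o:8][cH:2][cH:10][c:6](=[O:5])[c:3]1C1CCCC1` holds a six-membered ring with one oxygen atom in it. Around that ring, O8 is joined to C2, and C10 to C6. O8-C1 drops to a single bond, C3-C6 drops to a single bond, and C1-C3 rises to a double bond. C2-C10 ends as a double bond. O5 stays on C6 as the ketone oxygen, the methyl group stays on C1, and the cyclopentyl ring stays on C3.

The step drawn here, read from left to right, is a [4+2] cycloaddition of an alpha-oxoketene with an alkyne to a 4H-pyran-4-one.

What the structures leave open is the path between them: the place of its transition state, the height of its barrier, and the spacing of O8, C2, C6 and C10 along it. For the energies, what follows is electronic energy at B3LYP-D3(BJ)/def2-SVP in the gas phase wherever nothing else is named, with each barrier counted from the complex of the two partners. For the bonds, charges are IAO charges and bond orders are Wiberg bond orders in the IAO basis.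

The path runs in one stage. Where on that path does the transition state lie? The transition state lies at 32% of the stretch of the path in which the bonds change.

Is that transition state early or late? Judged by how far the bond changes have come at the transition state, 24% on average (under 40% early, over 60% late), the transition state is early; the per cent of the stretch says where it lies on the way, which is another measure.

How high is the barrier? The calculation gives a barrier in electronic energy above the complex of the two partners at B3LYP-D3(BJ)/def2-SVP in the gas phase that comes to 21.6 kcal/mol. Beside it stands a barrier in electronic energy above the complex of the two partners at ωB97M-V/def2-TZVP//B3LYP-D3(BJ)/def2-SVP in the gas phase that comes to 27.7 kcal/mol.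

How far apart do O8 and C2, and C6 and C10, stand past the transition state? At 49% of the stretch of the path in which the bonds change the electronic energy at B3LYP-D3(BJ)/def2-SVP in the gas phase is 15.8 kcal/mol above the complex of the two partners, with O8-C2 at 2.03 Å (bond order 0.43), C6-C10 at 1.87 Å (0.60).

And what are the lengths of O8-C2 and C6-C10 towards the close of the stretch? At 98% of that stretch the energy is -45.6 kcal/mol, with O8-C2 at 1.43 Å (bond order 1.03), C6-C10 at 1.50 Å (1.03).

At 98% of that stretch the path is not yet at its end: the energy there lies 16.8 kcal/mol above the minimum at the product end of the path. The step as a whole carries a -62.4 kcal/mol reaction energy in electronic energy between the minima at the two ends of the path at B3LYP-D3(BJ)/def2-SVP in the gas phase.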